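Groups on the reacting atoms, from the drawing: `C[c:9]1nc[cH:6][n:1][n:2]1.c1cc(C[C:7]#[CH:5])co1>>C[c:9]1nc[cH:6][cH:5][c:7]1Cc1ccoc1.[N:1]#[N:2]`. The six-membered ring of `C[c:9]1nc[cH:6][n:1][n:2]1` holds three nitrogens. C9 carries the methyl group and sits between N2 and the third ring nitrogen, C6 carries a hydrogen and sits next to N1, and N1 and N2 are bonded to each other. In `[CH:5]#[C:7]Cc1ccoc1`, C7 and C5 are the two ends of the triple bond: C5 carries a hydrogen, and C7 carries a methylene group that links it to a furan ring. Reading across the arrow, C9-C7 and C6-C5 form, C9-N2 and N1-C6 break, and N1 and N2 leave as `N#N`. The new ring of `C[c:9]1nc[cH:6][cH:5][c:7]1Cc1ccoc1` has the methyl group on C9 and the methylene group on C7, on neighbouring ring atoms.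

As drawn, from left to right, this step is a Diels-Alder reaction of a triazine or pyridazine with an alkyne in which dinitrogen leaves in the same kinetic step. From the saddle point the path followed at this level leads down to the aromatic ring and dinitrogen and passes the bicyclic adduct's geometry without stopping at a minimum.

The saddle point and the minima on both sides were optimised at B3LYP-D3(BJ)/def2-SVP in gas phase, and every other level here is a single point on those structures. How high does the saddle point stand above the two separated molecules? How far does that number differ from level to level? Unless something else is named, an energy here is an electronic energy at B3LYP-D3(BJ)/def2-SVP in the gas phase and a barrier is counted from the separated molecules.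

The saddle point carries a barrier of 20.3 kcal/mol above the separated molecules, in electronic energy at B3LYP-D3(BJ)/def2-SVP in the gas phase. The first single point gives a barrier of 29.5 kcal/mol above the separated molecules, in electronic energy at B3LYP/def2-SVP//B3LYP-D3(BJ)/def2-SVP in the gas phase. Next comes a barrier of 21.3 kcal/mol above the separated molecules, in electronic energy at M06-2X/6-31G(d)//B3LYP-D3(BJ)/def2-SVP in the gas phase. Then there is a barrier of 24.5 kcal/mol above the separated molecules, in electronic energy at M06-2X/def2-TZVP//B3LYP-D3(BJ)/def2-SVP in the gas phase. Another single point yields a barrier of 19.8 kcal/mol above the separated molecules, in electronic energy at PBE0-D3(BJ)/def2-TZVP//B3LYP-D3(BJ)/def2-SVP in the gas phase. The set closes with a barrier of 26.6 kcal/mol above the separated molecules, in electronic energy at ωB97X-D/def2-TZVP//B3LYP-D3(BJ)/def2-SVP in the gas phase.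

Now the other end of the path. The optimised minima have a -98.5 kcal/mol reaction energy between the separate, relaxed molecules of the two sides, in electronic energy at B3LYP-D3(BJ)/def2-SVP in the gas phase. Single points on them give a -93.4 kcal/mol reaction energy between the separate, relaxed molecules of the two sides, in electronic energy at B3LYP/def2-SVP//B3LYP-D3(BJ)/def2-SVP in the gas phase and a -100.3 kcal/mol reaction energy between the separate, relaxed molecules of the two sides, in electronic energy at M06-2X/6-31G(d)//B3LYP-D3(BJ)/def2-SVP in the gas phase. Then come a -98.7 kcal/mol reaction energy between the separate, relaxed molecules of the two sides, in electronic energy at M06-2X/def2-TZVP//B3LYP-D3(BJ)/def2-SVP in the gas phase and a -98.1 kcal/mol reaction energy between the separate, relaxed molecules of the two sides, in electronic energy at PBE0-D3(BJ)/def2-TZVP//B3LYP-D3(BJ)/def2-SVP in the gas phase. The set closes with a -99.5 kcal/mol reaction energy between the separate, relaxed molecules of the two sides, in electronic energy at ωB97X-D/def2-TZVP//B3LYP-D3(BJ)/def2-SVP in the gas phase.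

Back to the saddle point, level by level, in the order used above. How far does each single point stand from the level of the optimisation? For the first one, from B3LYP-D3(BJ)/def2-SVP to B3LYP/def2-SVP//B3LYP-D3(BJ)/def2-SVP the barrier, counted from the separated molecules, rises by 9.2 kcal/mol; both barriers are in electronic energy in the gas phase. For the second, from B3LYP-D3(BJ)/def2-SVP to M06-2X/6-31G(d)//B3LYP-D3(BJ)/def2-SVP the barrier, counted from the separated molecules, moves by 1.0 kcal/mol: the two values count as about the same; both barriers are in electronic energy in the gas phase. For the third, from B3LYP-D3(BJ)/def2-SVP to M06-2X/def2-TZVP//B3LYP-D3(BJ)/def2-SVP the barrier, counted from the separated molecules, rises by 4.2 kcal/mol; both barriers are in electronic energy in the gas phase. For the fourth, from B3LYP-D3(BJ)/def2-SVP to PBE0-D3(BJ)/def2-TZVP//B3LYP-D3(BJ)/def2-SVP the barrier, counted from the separated molecules, moves by 0.5 kcal/mol: the two values count as about the same; both barriers are in electronic energy in the gas phase. For the fifth, from B3LYP-D3(BJ)/def2-SVP to ωB97X-D/def2-TZVP//B3LYP-D3(BJ)/def2-SVP the barrier, counted from the separated molecules, rises by 6.3 kcal/mol; both barriers are in electronic energy in the gas phase.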